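`N#[C:8][c:7]1c(=O)n(CCO)n[c:4](-[c:10]2c(Cl)ccc[cH:3]2)[c:11]1-[c:9]1[c:1]([Cl:5])ccc[cH:2]1`

Let us begin with what flanks the moving bond C11-C9 in this pyridazinone: `N#[C:8][c:7]1c(=O)n(CCO)n[c:4](-[c:10]2c(Cl)ccc[cH:3]2)[c:11]1-[c:9]1[c:1]([Cl:5])ccc[cH:2]1`. Around C11-C9, C7 bears a cyano group, C4 bears an aryl ring, C1 bears a chlorine and C2 bears a hydrogen. We sketch both rings on the board, mark the labels, and follow the chlorophenyl ring that holds C9 as it swings against the pyridazinone. What happens here is the passage of two joined aromatic rings through a common plane. In the flat form C7 lines up with C2, and C4 with C1. Behind both energies and geometries stands OrbMol v2 (a neural network potential). Before we look at what it returned, we set down the forecast made from the drawing alone.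

The forecaster, given only the drawing and the motion, saw a chlorophenyl ring on the central carbon of three adjacent substituted positions and judged that the resting geometry lay close to perpendicular, with a little tilt left by an offset stacking of the neighbouring aryl ring and the chlorine. The requested passage struck the forecaster as the harder of the two routes, with Cl5 sweeping past the aryl-bearing side at C4 while H2 passed the cyano carbon C8. The hydrogen against the cyano group seemed a moderate cost, the group being linear and narrow at its root. The chlorine against C10 seemed the main cost, for even with the neighbouring ring turned edge-on, the chlorine still pressed on C10 and on that ring's ortho positions. Relief was pictured as splaying, with the bonds C11-C9 and C4-C10 bending apart, the central ring puckering and the cyano group leaning away. The forecaster likened the case to a tri-ortho biaryl with a large clash and committed to a high barrier.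

Now we turn to the calculation, taking energies first and geometry after. Gas-phase electronic energy is meant, measured from the first minimum. The path climbs to a saddle point 29.3 kcal/mol above the start. A single starting conformer underlies the barrier. The guess for the barrier, 26.0 kcal/mol, came out 3.3 kcal/mol too low. The end minus the start comes to 0.8 kcal/mol, and the two count as level. The potential aims to copy ωB97M-V with def2-TZVPD.

Next we put the ring planes on the board. At the transition state the twist of one ring against the other comes to 11°; it is about 75° before the turn and about 70° after the turn. The guess for the twist at the start, 78°, lay about 3° too wide. The torsion angle C7-C11-C9-C1 measures 172° in the transition structure. We then walk around both edges of the molecule at the top of the path. On the edge where C7 faces C2, the closest contact at the saddle point is C8···H2 at 2.10 Å. Where C4 passes C1, the nearest approach is C10···Cl5 at 2.86 Å. Turning to the bond itself, we write down its length and its angle. At the saddle point C11-C9 reads 1.50 Å; it is 1.49 Å before the turn and 1.48 Å after the turn. At the saddle point the angle C11-C9-C2 comes to 116°; it is 120° before the turn and 120° after the turn. We also watch the other chlorophenyl ring on the board. A turn about C4-C10 comes with the motion. We close the board with a limit on this account. The passage with C7 facing C1 was not computed.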